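`CC[C:7]([C-:6](S(C)(=O)=O)[N+:3](C)=[CH2:9])=[O:8]`

Look at the drawing with me before any energy comes up. C6 bears a formal negative charge and a methylsulfonyl group, and it is bonded to C7 and to N3. N3 bears a formal positive charge and a methyl group, and it is doubly bonded to C9, a methylene end. C7 carries an ethyl group and is doubly bonded to O8. Here is the step: `CC[C:7]([C-:6](S(C)(=O)=O)[N+:3](C)=[CH2:9])=[O:8]>>CC[C:7]1=[C:6](S(C)(=O)=O)[N:3](C)[CH2:9][O:8]1`. The step drawn here, read from left to right, is a ring closure of an acyl azomethine ylide to a 4-oxazoline.

What has to change? C9-O8 forms, so the methylene end becomes bonded to the carbonyl oxygen. In the same step N3-C9 drops to a single bond, C7-O8 drops to a single bond, and C6-C7 rises to a double bond. The product as drawn has a five-membered ring and carries no formal charges.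

Two questions stay open. How high is the saddle point on the way to that ring? And how far does its number differ from one level of theory to the next? The saddle point and the minima on both sides were optimised at B3LYP-D3(BJ)/def2-SVP in the gas phase, and every other level you meet here is a single-point energy on those structures.

The setting, unless another is named: electronic energy, B3LYP-D3(BJ)/def2-SVP, the gas phase, with a barrier measured from the reactant at its lowest located minimum. The climb to the saddle point comes out as a 2.0 kcal/mol barrier in electronic energy above the reactant at its lowest located minimum at B3LYP-D3(BJ)/def2-SVP in the gas phase. And the step as a whole? The calculation puts it at a reaction energy of -11.6 kcal/mol in electronic energy between the reactant and the product, each at its lowest located minimum at B3LYP-D3(BJ)/def2-SVP in the gas phase.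

Now take ωB97X-D/def2-SVP, which keeps the basis set of the geometry's level. Here the saddle point stands at a 1.8 kcal/mol barrier in electronic energy above the reactant at its lowest located minimum at ωB97X-D/def2-SVP//B3LYP-D3(BJ)/def2-SVP in the gas phase. The end of the step comes with a reaction energy of -16.5 kcal/mol in electronic energy between the reactant and the product, each at its lowest located minimum at ωB97X-D/def2-SVP//B3LYP-D3(BJ)/def2-SVP in the gas phase. In electronic energy in the gas phase, the change from B3LYP-D3(BJ)/def2-SVP to ωB97X-D/def2-SVP//B3LYP-D3(BJ)/def2-SVP moves the barrier, counted from the reactant at its lowest located minimum, by 0.2 kcal/mol: the two values count as about the same.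

What happens with ωB97X-D/def2-TZVP? You find a 1.6 kcal/mol barrier in electronic energy above the reactant at its lowest located minimum at ωB97X-D/def2-TZVP//B3LYP-D3(BJ)/def2-SVP in the gas phase. For the whole step the figure is a reaction energy of -16.6 kcal/mol in electronic energy between the reactant and the product, each at its lowest located minimum at ωB97X-D/def2-TZVP//B3LYP-D3(BJ)/def2-SVP in the gas phase. In electronic energy in the gas phase, the change from B3LYP-D3(BJ)/def2-SVP to ωB97X-D/def2-TZVP//B3LYP-D3(BJ)/def2-SVP moves the barrier, counted from the reactant at its lowest located minimum, by 0.4 kcal/mol: the two values count as about the same.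

And with ωB97X-D/6-311+G(d,p), a basis set of another family? The saddle point now carries a 1.9 kcal/mol barrier in electronic energy above the reactant at its lowest located minimum at ωB97X-D/6-311+G(d,p)//B3LYP-D3(BJ)/def2-SVP in the gas phase. Product and reactant are separated by a reaction energy of -15.7 kcal/mol in electronic energy between the reactant and the product, each at its lowest located minimum at ωB97X-D/6-311+G(d,p)//B3LYP-D3(BJ)/def2-SVP in the gas phase. In electronic energy in the gas phase, the change from B3LYP-D3(BJ)/def2-SVP to ωB97X-D/6-311+G(d,p)//B3LYP-D3(BJ)/def2-SVP moves the barrier, counted from the reactant at its lowest located minimum, by 0.1 kcal/mol: the two values count as about the same.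

That leaves a second functional, ωB97M-V/def2-TZVP. Its barrier is a 1.1 kcal/mol barrier in electronic energy above the reactant at its lowest located minimum at ωB97M-V/def2-TZVP//B3LYP-D3(BJ)/def2-SVP in the gas phase. Its figure for the step is a reaction energy of -17.5 kcal/mol in electronic energy between the reactant and the product, each at its lowest located minimum at ωB97M-V/def2-TZVP//B3LYP-D3(BJ)/def2-SVP in the gas phase. In electronic energy in the gas phase, the change from B3LYP-D3(BJ)/def2-SVP to ωB97M-V/def2-TZVP//B3LYP-D3(BJ)/def2-SVP moves the barrier, counted from the reactant at its lowest located minimum, by 0.9 kcal/mol: the two values count as about the same.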